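On seeing `[BH3-:8][NH3+:6].COC(OC)[C:7](C1CC1)=[O:4]>>[BH2:8][NH2:6].COC(OC)[C@@H:7](C1CC1)[OH:4]`, the forecaster thought of the substituents on the carbonyl carbon C7. As drawn, from left to right, this step is a transfer of two hydrogens from an amine borane to a carbonyl group. Partner A is `[BH3-:8][NH3+:6]`, which bears B8, H6, N6 and H8, and partner B is `COC(OC)[C:7](=[O:4])C1CC1`, which bears O4 and C7. In partner A the boron atom B8 and the nitrogen atom N6 are bonded to each other, B8 carries H8 among its hydrogens, and N6 carries H6 among its own. In partner B the carbonyl carbon C7 is bonded to O4, to a cyclopropyl group and to a carbon bearing two methoxy groups. As drawn, H6-O4 and H8-C7 form, while H6-N6 and B8-H8 break. On the product side O4 carries the former H6, C7 carries the former H8, and B8 remains bonded to N6.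

The forecaster reasoned that the carbon bearing the two methoxy groups would withdraw electrons inductively. That pull should make the carbonyl electron-poor and should ease the arrival of the hydride on C7. The cyclopropyl group was expected to act as a modest donor by conjugation and to offset part of that effect. On balance the forecaster judged this carbonyl somewhat more reactive than that of a simple dialkyl ketone. The barrier above the complex of the two partners was expected to follow from that balance. For the geometry the forecaster reasoned that the hydride motion would lead and that the proton motion would lag. It reasoned that the carbonyl carbon would have to accept electron density before the oxygen could become basic enough to pull the proton. H8-C7 should therefore be clearly advanced at the transition state, and H6-N6 should be only slightly lengthened, with H6 still on nitrogen. From that contrast the forecaster concluded that the transition state would be central.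

The energies come now. Unless something else is named, an energy here is an electronic energy with zero-point energy at ωB97M-V/def2-TZVP on geometries from B3LYP-D3(BJ)/def2-SVP in the gas phase, and a barrier is counted from the complex of the two partners. For the whole step the calculation gives a reaction energy in electronic energy with zero-point energy between the minima at the two ends of the path at ωB97M-V/def2-TZVP//B3LYP-D3(BJ)/def2-SVP in the gas phase that comes to -14.2 kcal/mol. The climb to the saddle point is the next question. With the saddle point and the minima on both sides kept as optimised at B3LYP-D3(BJ)/def2-SVP, the barrier in electronic energy with zero-point energy above the complex of the two partners in the gas phase comes to 12.6 kcal/mol at B3LYP-D3(BJ)/def2-SVP, 13.9 kcal/mol at B3LYP-D3(BJ)/def2-TZVP, 12.8 kcal/mol at M06-2X/def2-TZVP, 15.1 kcal/mol at ωB97X-D/def2-TZVP and 15.3 kcal/mol at ωB97M-V/def2-TZVP. The blind forecast of 22.0 kcal/mol for the barrier in electronic energy with zero-point energy above the complex of the two partners at ωB97M-V/def2-TZVP//B3LYP-D3(BJ)/def2-SVP in the gas phase was 6.7 kcal/mol too high.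

Turn now to the geometry of the saddle point, one hydrogen at a time. H8 travels between B8 and C7. The boron end goes from a B8-H8 distance of 1.23 Å at the reactant end of the path to a B8-H8 distance of 1.37 Å at the transition state. The carbon end in the optimised structure has an H8-C7 distance of 1.39 Å. The forecast of 1.50 Å for H8-C7 was 0.11 Å too long. On the product side this contact ends at an H8-C7 distance of 1.11 Å at the product end of the path. H6 travels between N6 and O4. The nitrogen end has an H6-N6 distance of 1.02 Å at the reactant end of the path and then an H6-N6 distance of 1.16 Å at the transition state. The forecast of 1.12 Å for H6-N6 was 0.04 Å too short, which counts as a hit. The oxygen end shows an H6-O4 distance of 1.35 Å and then an H6-O4 distance of 0.97 Å at the product end of the path.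

Where does the electron density go? Bond orders are Wiberg bond orders in the IAO basis and charges are IAO charges, at B3LYP-D3(BJ)/def2-SVP. Between the partners, partner A has given up 0.25 e of charge at the transition state, and partner B has taken up 0.25 e of charge at the transition state. O4 goes from -0.42 e on O4 at the reactant end of the path to -0.56 e on O4 at the transition state. B8 goes from -0.35 e on B8 at the reactant end of the path to -0.15 e on B8 at the transition state. H8 goes from -0.06 e on H8 at the reactant end of the path to 0.03 e on H8 at the transition state.

What does the reshaping of the partners cost? The electronic distortion energy of partner A at B3LYP-D3(BJ)/def2-SVP in the gas phase, 20.6 kcal/mol, is larger than that of partner B, 18.3 kcal/mol. The two distorted partners meet with an electronic interaction energy of -40.1 kcal/mol between the two distorted partners at the transition state at B3LYP-D3(BJ)/def2-SVP in the gas phase.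

How far has each bond come at the saddle point? The bond order of H6-O4 at the transition state, 0.30, is smaller than that of H8-C7, 0.41. The bond order of H6-N6 at the transition state, 0.59, is larger than that of B8-H8, 0.51. Between the heavy atoms, the computed structure has a C7-O4 bond order of 1.34 at the transition state and a B8-N6 bond order of 0.92. For H6, at the transition state, H6-O4 and H6-N6 are about equally far along. For H8, at the transition state, B8-H8 and H8-C7 are about equally far along. On average the four forming and breaking bonds stand at 41% of their change in bond order at the transition state, with a synchronicity of 0.92 at the transition state. The blind forecast that the transition state would be central holds: the transition state is central.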